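At the reactant end of the path sit two small partners, and I read them the way I read any scheme on my desk: atom by atom. The scheme is `CC[CH:6]=[N+:3]=[N-:9].CN(C)[C:4]#[N:5]>>CC[C@@H:6]1[N:3]=[N:9][N:5]=[C:4]1N(C)C`. The step drawn here, read from left to right, is a 1,3-dipolar cycloaddition of a diazo compound to a cyano group.

Take the left partner. C6 carries an ethyl group and one hydrogen and is drawn with a double bond to N3. N3 bears the plus charge and has a double bond to N9, the end atom, which bears the minus charge. In the other partner, C4 carries a dimethylamino group and is tied to N5 by a triple bond.

The right side of the scheme is a five-membered ring with no formal charges. Walking round it: C6 to N3, N3 to N9, N9 to N5, N5 to C4, C4 back to C6. The ethyl group stays on C6, and the dimethylamino group stays on C4. No hydrogen moves and no atom leaves: every atom of both partners ends up in the ring or on it. The end atoms of the chain C6, N3, N9 are the ones that take on new neighbours, and both atoms of the cyano group do the same.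

Two bonds form, C6-C4 and N9-N5. C6-N3 drops to a single bond. C4-N5 is drawn triple on the left and double on the right. N3-N9 is drawn double on both sides.

Now the numbers, and how they are counted. The setting, unless another is named: electronic energy, B3LYP-D3(BJ)/def2-SVP, the gas phase, with a barrier measured from the complex of the two partners. The bond orders are of Wiberg's kind, in the IAO basis.

Two gaps are worth watching: C6 to C4 and N9 to N5. 3% of the way along the stretch of the path in which the bonds change, the electronic energy at B3LYP-D3(BJ)/def2-SVP in the gas phase lies 16.1 kcal/mol above the complex of the two partners; C6-C4 measures 2.56 Å (bond order 0.08), N9-N5 measures 2.64 Å (0.04).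

Where does the transition state lie? The transition state is reached at 36% of the stretch of the path in which the bonds change.

How high is the climb to it? It comes out as a barrier that comes to 24.2 kcal/mol above the complex of the two partners, in electronic energy at B3LYP-D3(BJ)/def2-SVP in the gas phase. The second calculation has a barrier that comes to 24.5 kcal/mol above the complex of the two partners, in electronic energy at ωB97M-V/def2-TZVP//B3LYP-D3(BJ)/def2-SVP in the gas phase.

How far have the bonds changed at that point? Judged by how far the bond changes have come at the transition state, 30% on average (under 40% early, over 60% late), the transition state is early; the per cent of the stretch says where it lies on the way, which is another measure. The path runs in one stage.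

Back to the same two gaps, C6 to C4 and N9 to N5. 77% of the way along the stretch of the path in which the bonds change, the electronic energy at B3LYP-D3(BJ)/def2-SVP in the gas phase lies 2.4 kcal/mol above the complex of the two partners; C6-C4 measures 1.58 Å (bond order 0.90), N9-N5 measures 1.87 Å (0.73). The point at 77% of that stretch is not the path's end: its energy stands 20.1 kcal/mol above the minimum at the product end of the path. The step has a reaction energy of -17.7 kcal/mol between the minima at the two ends of the path, in electronic energy at B3LYP-D3(BJ)/def2-SVP in the gas phase.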